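Start with what sits where on the two molecules in front of you: `C[C:8]1=[CH:1]CC[CH:7]=[CH:6]1.NC(=O)[CH:2]=[CH2:5]>>C[C:8]1=[CH:6][C@H:7]2CC[C@@H:1]1[C@H:2](C(N)=O)[CH2:5]2`. In the six-membered ring on the left, C8 carries the methyl group and stands between C1 and C6. In the partner, C2 carries the carbamoyl group and C5 is a bare methylene end. Which bonds must change? C1-C2 and C7-C5 form, C1-C8, C6-C7 and C2-C5 each drop to a single bond, and C8-C6 rises to a double bond. You can see that the carbamoyl-bearing C2 ends up bonded to C1, the neighbour of the methyl-bearing C8. The transition state treated here is the exo one, with the amide carbonyl group s-cis to the C2-C5 double bond and the reacting atoms in a ring of six.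

The step drawn here, read from left to right, is a Diels-Alder reaction.

What would you estimate from these structures alone? The forecaster reasoned that the amide group would lower the unoccupied orbital of the alkene and that the methyl group would raise the occupied orbital of the diene. It reasoned that the orbital gap should be moderate. It thought that the locked ring would pay no conformational penalty. It assumed that the density-functional method would estimate the barrier near the upper end. The forecaster reasoned that two pi bonds becoming two sigma bonds should release a lot of energy, and that the new bicyclic ring should give some of it back.

Before any number, fix the terms: unless something else is named, an energy here is an electronic energy at ωB97M-V/def2-TZVP on geometries from B3LYP-D3(BJ)/def2-SVP in the gas phase and a barrier is counted from the separated molecules. How high is the barrier, then? The calculation arrives at an 18.8 kcal/mol barrier at ωB97M-V/def2-TZVP//B3LYP-D3(BJ)/def2-SVP in the gas phase, in electronic energy, above the separated molecules. The blind forecast of 19.0 kcal/mol for the barrier in electronic energy above the separated molecules at ωB97M-V/def2-TZVP//B3LYP-D3(BJ)/def2-SVP in the gas phase came out 0.2 kcal/mol too high, which counts as a hit.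

Where else can the count begin? The two partners also form a complex, and for that zero the saddle point stands at a 23.7 kcal/mol barrier at ωB97M-V/def2-TZVP//B3LYP-D3(BJ)/def2-SVP in the gas phase, in electronic energy, above the complex of the two partners.

You can compare the two zeros directly at the level of the geometries: counted from the complex of the two partners the barrier in electronic energy at B3LYP-D3(BJ)/def2-SVP in the gas phase is 7.2 kcal/mol higher than counted from the separated molecules. The depth of the complex is no sharp number here: in a double-zeta basis close partners borrow each other's basis functions, and that lowers both the complex and the transition state by a few kcal/mol against the separated molecules.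

Now hold the structures fixed and change only the method. The barrier in electronic energy above the separated molecules in the gas phase, always with the saddle point and the minima on both sides as optimised at B3LYP-D3(BJ)/def2-SVP, comes to 11.4 kcal/mol at B3LYP-D3(BJ)/def2-SVP, 15.8 kcal/mol at B3LYP-D3(BJ)/def2-TZVP, 16.0 kcal/mol at M06-2X/6-311+G(d,p) and 18.8 kcal/mol at ωB97M-V/def2-TZVP. Step by step against the geometries' own level, in electronic energy in the gas phase, the change from B3LYP-D3(BJ)/def2-SVP to B3LYP-D3(BJ)/def2-TZVP//B3LYP-D3(BJ)/def2-SVP raises the barrier, counted from the separated molecules, by 4.4 kcal/mol. Next, in electronic energy in the gas phase, the change from B3LYP-D3(BJ)/def2-SVP to M06-2X/6-311+G(d,p)//B3LYP-D3(BJ)/def2-SVP raises the barrier, counted from the separated molecules, by 4.6 kcal/mol.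

What does a surrounding medium do to the count? At B3LYP-D3(BJ)/def2-SVP, in electronic energy, a conductor-like polarizable continuum model of acetonitrile in place of the gas phase raises the barrier, counted from the separated molecules, by 1.9 kcal/mol. Then, at B3LYP-D3(BJ)/def2-SVP, in electronic energy, the SMD (solvation model based on density) continuum model of acetonitrile in place of the gas phase raises the barrier, counted from the separated molecules, by 2.4 kcal/mol. Turn to the other solvent: at B3LYP-D3(BJ)/def2-SVP, in electronic energy, a conductor-like polarizable continuum model of toluene in place of the gas phase raises the barrier, counted from the separated molecules, by 1.1 kcal/mol. Finally, at B3LYP-D3(BJ)/def2-SVP, in electronic energy, the SMD (solvation model based on density) continuum model of toluene in place of the gas phase raises the barrier, counted from the separated molecules, by 2.0 kcal/mol.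

And where does the step lead? The geometries' own level has a -31.4 kcal/mol reaction energy at B3LYP-D3(BJ)/def2-SVP in the gas phase, in electronic energy, between the minima at the two ends of the path. The path closes with a -34.9 kcal/mol reaction energy at ωB97M-V/def2-TZVP//B3LYP-D3(BJ)/def2-SVP in the gas phase, in electronic energy, between the minima at the two ends of the path. The two sides also show a -39.7 kcal/mol reaction energy at ωB97M-V/def2-TZVP//B3LYP-D3(BJ)/def2-SVP in the gas phase, in electronic energy, between the separate, relaxed molecules of the two sides. The blind forecast of -35.0 kcal/mol for the reaction energy in electronic energy between the separate, relaxed molecules of the two sides at ωB97M-V/def2-TZVP//B3LYP-D3(BJ)/def2-SVP in the gas phase came out 4.7 kcal/mol too high.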